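`F[c:4]1nc[cH:5][n:2][n:3]1.COc1ccc(C[C:6]#[CH:9])cc1`

Two carbon-carbon bonds have to be made, C4-C9 and C5-C6, and two carbon-nitrogen bonds have to be broken, C4-N3 and N2-C5, in this reaction: `F[c:4]1nc[cH:5][n:2][n:3]1.COc1ccc(C[C:6]#[CH:9])cc1>>COc1ccc(C[c:6]2[cH:5]cn[c:4](F)[cH:9]2)cc1.[N:2]#[N:3]`. As drawn, from left to right, this step is a Diels-Alder reaction of a triazine or pyridazine with an alkyne in which dinitrogen leaves in the same kinetic step. From the saddle point the path followed at this level leads down to the aromatic ring and dinitrogen; at the bicyclic adduct's geometry, far below the saddle point, it crosses a nearly flat shelf, falling only a little, without stopping at a minimum: on this path cycloaddition and loss of dinitrogen are one step. One molecule, `F[c:4]1nc[cH:5][n:2][n:3]1`, is a six-membered ring of three nitrogens and three carbons. C4 and C5 stand opposite each other in that ring: N3 and N2 link them on one side, and an unlabelled nitrogen and an unlabelled carbon link them on the other, with the unlabelled nitrogen bonded to C4. C4 carries a fluorine, and C5 carries a hydrogen. The other molecule, `[CH:9]#[C:6]Cc1ccc(OC)cc1`, is a terminal alkyne whose triple bond joins C6 and C9. C9 is the end carbon and carries a hydrogen. C6 carries a methylene group, and that methylene is bonded to a benzene ring with a methoxy group at the para position. New in `COc1ccc(C[c:6]2[cH:5]cn[c:4](F)[cH:9]2)cc1` is a six-membered pyridine ring made of C4, C9, C6, C5 and the two unlabelled ring atoms. In it C4 bears the fluorine and C9 a hydrogen, C6 bears the methylene group with its methoxyphenyl ring, and C5 bears a hydrogen. N2 and N3 leave as `N#N`. Electronic energies in the gas phase, barriers from the separated molecules; both levels on geometries from B3LYP-D3(BJ)/def2-SVP. The barrier of this step: 21.4 kcal/mol at M06-2X/def2-TZVP; 20.6 kcal/mol at ωB97M-V/def2-TZVP; the move, -0.8 kcal/mol. In its class the 296 steps computed alike have a median move of -0.5 kcal/mol; eight of ten of those steps lie between -1.0 kcal/mol and -0.1 kcal/mol: this step lies inside that span. Little comes from the class's median move, -0.5 kcal/mol, so look to the allowance; for a next step computed alike expect the barrier at ωB97M-V/def2-TZVP within 0.5 kcal/mol of its barrier at M06-2X/def2-TZVP plus the class's median: eight of ten or more of the counted steps lay inside. With nothing added this step's barriers at M06-2X/def2-TZVP and at ωB97M-V/def2-TZVP lie 0.8 kcal/mol apart; once the median is added the distance is 0.3 kcal/mol (the sum: 20.9 kcal/mol): within the allowance. This step is itself among the 296 steps counted.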